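`COC(=O)[C@@:8]12C[C@@H](Cl)[C@@H:5]([CH:1]=[CH:4]1)[O:2][C:6]2=O`

How does this bicyclic lactone give up carbon dioxide, and how high is the climb?

Let us begin with what is drawn. C8 is a bridgehead carbon that carries the methyl ester group, and it is bonded to the lactone carbonyl carbon C6, to the alkene carbon C4 and to a methylene group. C5 is the other bridgehead. It carries the ring oxygen O2 and is bonded to the alkene carbon C1 and to the carbon bearing the chlorine. O2 and C6 make up the lactone bridge, and C6 also holds a carbonyl oxygen. Leaving that bridge aside, the carbon ring has six atoms: C8, the methylene carbon, the chlorine-bearing carbon, C5, C1 and C4.

The reaction as drawn is `COC(=O)[C@@:8]12C[C@@H](Cl)[C@@H:5]([CH:1]=[CH:4]1)[O:2][C:6]2=O>>COC(=O)[C:8]1=[CH:4][CH:1]=[CH:5][C@H](Cl)C1.O=[C:6]=[O:2]`.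

The step drawn here, read from left to right, is a retro-Diels-Alder loss of carbon dioxide from the bicyclic adduct of a 2-pyrone and an alkene.

Two bonds break, C5-O2 and C8-C6. In the drawn product, C8-C4, C1-C5 and O2-C6 each rise to a double bond, C4-C1 drops to a single bond, and O2 and C6 leave as part of carbon dioxide.

What would one expect from these structures alone? The forecaster concluded that both bonds would break in one event, with a single transition state and no intermediate. The forecaster judged C5-O2 to be the weaker and more polar bond, so C5-O2 should run ahead and C8-C6 should lag. The forecaster pictured partial positive character on C5 spreading into the C4-C1 alkene. The transition state was expected to sit roughly midway, with both bonds stretched. The forecaster reasoned that the ester on C8 and the developing diene should take something off the barrier.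

Now follow the path. What follows is electronic energy at B3LYP-D3(BJ)/def2-SVP in the gas phase, with each barrier counted from the minimum at the reactant end of the path, wherever nothing else is named. Charges are IAO charges and bond orders are Wiberg bond orders in the IAO basis.

The two bonds to watch are C8-C6 and C5-O2. 5% of the way along the stretch of the path in which the bonds change, the electronic energy at B3LYP-D3(BJ)/def2-SVP in the gas phase lies 9.0 kcal/mol above the minimum at the reactant end of the path; C8-C6 measures 1.55 Å (bond order 0.88), C5-O2 measures 1.65 Å (0.79).

Where does the transition state lie? The transition state lies at 50% of the stretch of the path in which the bonds change. The atoms to look at there are again C8, C6, C5 and O2. 50% of the way along the stretch of the path in which the bonds change, the electronic energy at B3LYP-D3(BJ)/def2-SVP in the gas phase lies 28.7 kcal/mol above the minimum at the reactant end of the path; C8-C6 measures 1.82 Å (bond order 0.56), C5-O2 measures 2.13 Å (0.28).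

Do the two bonds change together or one after the other? The blind forecast that C5-O2 would change before C8-C6 along the path holds: along the path C8-C6 lags behind C5-O2. C5-O2 is half changed at 38% of the stretch of the path in which the bonds change, and C8-C6 is half changed at 57% of that stretch.

On the position of the saddle point, the blind forecast that the transition state would be central holds: early or late is judged here by the bond orders: on average the two breaking bonds have come 53% of their way at the transition state (early under 40%, late over 60%), which makes it central; the place on the way, in per cent of the stretch, is a second measure.

The blind forecast that the path would run in one stage holds: the path runs in one stage.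

How high is the climb? The calculation arrives at a barrier of 36.0 kcal/mol at ωB97M-V/def2-TZVP//B3LYP-D3(BJ)/def2-SVP in the gas phase, in electronic energy, above the minimum at the reactant end of the path. The path's own profile has a barrier of 28.7 kcal/mol at B3LYP-D3(BJ)/def2-SVP in the gas phase, in electronic energy, above the minimum at the reactant end of the path. The blind forecast of 30.0 kcal/mol for the barrier in electronic energy above the minimum at the reactant end of the path at B3LYP-D3(BJ)/def2-SVP in the gas phase turned out 1.3 kcal/mol too high, which counts as a hit.

Further on, the path goes on beyond the point at 50% of the stretch of the path in which the bonds change: the energy there is still 44.6 kcal/mol above the minimum at the product end of the path. The step has a -15.9 kcal/mol reaction energy at B3LYP-D3(BJ)/def2-SVP in the gas phase, in electronic energy, between the minima at the two ends of the path.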